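Which groups sit on the reacting atoms? The step as drawn is `CC(=O)OCC(=O)[N:8]=[S@@:4](C)[CH2:9][C:6](C)=[CH2:7]>>CC(=O)OCC(=O)[N:8]([CH2:7][C:6](C)=[CH2:9])[S:4]C`. In the reactant, S4 carries a methyl group and the methylene carbon C9, and it is double-bonded to N8. On its other side N8 carries a carbonyl group, and the chain behind that carbonyl ends in an acetate ester. C9 is joined to C6, which bears a methyl group and is double-bonded to the terminal methylene carbon C7.

Which bonds must change? C7-N8 forms and C9-S4 breaks. C7-C6 drops to a single bond, and C6-C9 rises to a double bond. As drawn, from left to right, this step is a [2,3] rearrangement of an allyl sulfilimine to an N-allyl sulfenamide.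

What would one expect from these structures? The forecaster reasoned that the weak carbon-sulfur bond and the partially negative nitrogen would be well matched for the shift. It thought the methyl group on C6 would make that carbon more willing to carry the migrating double bond. It reasoned that the acyl group on N8 would damp the nucleophilicity of nitrogen and raise the barrier. The forecaster expected a negative reaction energy. It reasoned that a charge-separated sulfur-nitrogen double bond would give way to a carbon-nitrogen single bond and a normal sulfur-nitrogen single bond. It thought acyl stabilisation of the reactant nitrogen would take some of that gain away.

How high is the barrier? The setting, unless another is named: electronic energy, ωB97M-V/def2-TZVP//B3LYP-D3(BJ)/def2-SVP, the gas phase, with a barrier measured from the reactant at its lowest located minimum. The calculation finds a barrier that comes to 25.4 kcal/mol above the reactant at its lowest located minimum, in electronic energy at ωB97M-V/def2-TZVP//B3LYP-D3(BJ)/def2-SVP in the gas phase. The blind forecast of 22.0 kcal/mol for the barrier in electronic energy above the reactant at its lowest located minimum at ωB97M-V/def2-TZVP//B3LYP-D3(BJ)/def2-SVP in the gas phase came out 3.4 kcal/mol too low.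

From where is that barrier counted? The path itself starts at a minimum of its own. The same saddle point then gives a barrier that comes to 22.6 kcal/mol above the minimum at the reactant end of the path, in electronic energy at ωB97M-V/def2-TZVP//B3LYP-D3(BJ)/def2-SVP in the gas phase.

What do other levels make of this saddle point? With the saddle point and the minima on both sides kept as optimised at B3LYP-D3(BJ)/def2-SVP, the barrier in electronic energy above the reactant at its lowest located minimum in the gas phase comes to 12.9 kcal/mol at B3LYP-D3(BJ)/def2-SVP, 17.4 kcal/mol at B3LYP-D3(BJ)/def2-TZVP, 16.9 kcal/mol at PBE0-D3(BJ)/def2-SVP, 21.4 kcal/mol at PBE0-D3(BJ)/def2-TZVP and 25.4 kcal/mol at ωB97M-V/def2-TZVP. With the basis set changed, set against B3LYP-D3(BJ)/def2-SVP, B3LYP-D3(BJ)/def2-TZVP//B3LYP-D3(BJ)/def2-SVP raises the barrier, counted from the reactant at its lowest located minimum, by 4.5 kcal/mol; both barriers are in electronic energy in the gas phase. With the functional changed, set against B3LYP-D3(BJ)/def2-SVP, PBE0-D3(BJ)/def2-SVP//B3LYP-D3(BJ)/def2-SVP raises the barrier, counted from the reactant at its lowest located minimum, by 4.0 kcal/mol; both barriers are in electronic energy in the gas phase. With both changed, set against B3LYP-D3(BJ)/def2-SVP, PBE0-D3(BJ)/def2-TZVP//B3LYP-D3(BJ)/def2-SVP raises the barrier, counted from the reactant at its lowest located minimum, by 8.5 kcal/mol; both barriers are in electronic energy in the gas phase.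

What does a surrounding medium do? Two media remain, each treated by two models. Going from the gas phase to a conductor-like polarizable continuum model of toluene at B3LYP-D3(BJ)/def2-SVP, in electronic energy, raises the barrier, counted from the reactant at its lowest located minimum, by 2.8 kcal/mol. Likewise, going from the gas phase to the SMD (solvation model based on density) continuum model of toluene at B3LYP-D3(BJ)/def2-SVP, in electronic energy, raises the barrier, counted from the reactant at its lowest located minimum, by 1.8 kcal/mol. For the other medium, going from the gas phase to a conductor-like polarizable continuum model of acetonitrile at B3LYP-D3(BJ)/def2-SVP, in electronic energy, raises the barrier, counted from the reactant at its lowest located minimum, by 5.1 kcal/mol. In its second model, going from the gas phase to the SMD (solvation model based on density) continuum model of acetonitrile at B3LYP-D3(BJ)/def2-SVP, in electronic energy, raises the barrier, counted from the reactant at its lowest located minimum, by 4.4 kcal/mol.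

Where does the step lead? The sulfur ends up bonded to nitrogen and its methyl group alone, and N8 now bears C7. The step ends with a -19.2 kcal/mol reaction energy between the reactant and the product, each at its lowest located minimum, in electronic energy at ωB97M-V/def2-TZVP//B3LYP-D3(BJ)/def2-SVP in the gas phase. The blind forecast of -18.0 kcal/mol for the reaction energy in electronic energy between the reactant and the product, each at its lowest located minimum at ωB97M-V/def2-TZVP//B3LYP-D3(BJ)/def2-SVP in the gas phase came out 1.2 kcal/mol too high, which counts as a hit. The path itself shows a -19.9 kcal/mol reaction energy between the minima at the two ends of the path, in electronic energy at ωB97M-V/def2-TZVP//B3LYP-D3(BJ)/def2-SVP in the gas phase. The same path also shows a -25.5 kcal/mol reaction energy between the minima at the two ends of the path, in electronic energy at B3LYP-D3(BJ)/def2-SVP in the gas phase.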